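The forecaster could see the structures, the bonds that change, the level and the medium. It could see no number of the calculation. I begin with what it had, and I write the step down: `c1cc2c(ncc(c2[c:3](c1)[O-:4])C)C.[CH2:5](c1ccc(F)cc1)[Br:2]>>c1c(C)c2c(c(n1)C)ccc[c:3]2[O:4][CH2:5]c1ccc(F)cc1.[Br-:2]`

In kind, the step is an SN2 attack on an alkyl halide by an aryloxide.

I read the drawing. O4 bears the formal negative charge and is bonded to C3 of a pair of fused rings, one of which holds a ring nitrogen. C5 is a methylene carbon bonded to Br2 and to a benzene ring with fluorine para to it. Two bonds are marked: O4-C5 forms and C5-Br2 breaks. The bromine leaves as bromide.

What would someone make of this with structures alone? The forecaster reasoned that the charge on O4 would spread into the fused rings. It reasoned that O4 would then be a weaker donor than a simple alkoxide. The forecaster expected help from the benzylic position, and it thought bromide a good leaving group. The forecaster argued that contacts between the partners would deepen the well at the bottom of the climb. From these effects the forecaster inferred one figure for the barrier. The forecaster expected a strongly exothermic step, so it pictured a somewhat early transition state. C5-Br2 should be stretched past its usual length, and O4-C5 should be long beside the bond in the product ether.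

I turn to the calculation now.

The geometries and energies are those of OrbMol v2, a neural network potential. From here on, the scale is gas-phase electronic energy, from the partners' complex, unless noted.

How high is the climb? The computation shows a barrier of 13.5 kcal/mol. The blind guess of 10.0 kcal/mol for the barrier came out 3.5 kcal/mol too low. A single initial conformer underlies the barrier.

Next, the shape. The geometry around C5 shows an angle O4-C5-Br2 of 164° at the saddle point. Before I go on to the bonds, I fix the terms: Wiberg bond orders and charges were taken from GFN2-xTB.

Who holds the charge? The aryloxide has given up charge at the saddle point, and the fluorobenzyl bromide has taken up charge at the transition state.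

How far have the bonds changed? The calculation assigns a bond order of 1.33 for C3-O4 in the transition structure, a bond order of 0.47 for C5-Br2 and a bond order of 0.28 for O4-C5.

Now the lengths, one bond at a time. I take the breaking bond. I note C5-Br2 at 1.98 Å at the path's reactant end, and next comes C5-Br2 measuring 2.47 Å at the saddle. The forecast of 2.36 Å for C5-Br2 came out 0.11 Å too short.

I take the forming bond. In the computed structures I find O4-C5 of length 1.44 Å at the end of the path, and next comes O4-C5 measuring 2.10 Å in the transition state. The guess of 2.03 Å for O4-C5 was 0.07 Å too short. The potential imitates ωB97M-V/def2-TZVPD.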